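Student: People quote several barriers for a single saddle point, so which number is "the barrier" of this step?

Tutor: Each of them can be correct, once you say what it counts. Start with the drawing: `CC(=O)N(C)[c:1]1nc[cH:8][n:7][n:5]1.c1csc([C:3]#[CH:6])c1>>CC(=O)N(C)[c:1]1nc[cH:8][cH:6][c:3]1-c1cccs1.[N:7]#[N:5]`. The left-hand molecule has a ring of six atoms, and N5 and N7 are bonded to each other in it. C1 stands between N5 and a further ring nitrogen, and it carries an amide nitrogen that holds a methyl and an acetyl group. C8 carries a hydrogen and is bonded to N7. On the alkyne, C3 carries the thiophene ring and C6 carries a hydrogen. As drawn, C1-C3 and C8-C6 form, C1-N5 and N7-C8 break, and N5 and N7 leave as dinitrogen. Do these changes belong to a single kinetic step, and does the bicyclic adduct stop the path on its way down?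

The step drawn here, read from left to right, is a Diels-Alder reaction of a triazine or pyridazine with an alkyne in which dinitrogen leaves in the same kinetic step.

From the saddle point the path followed at this level leads down to the aromatic ring and dinitrogen and passes the bicyclic adduct's geometry without stopping at a minimum.

How high is the climb, then? For a starting point, unless the sentence names something else, read every energy as electronic energy at ωB97M-V/def2-TZVP on geometries from B3LYP-D3(BJ)/def2-SVP in the gas phase and every barrier as measured from the separated molecules. The step then has a barrier that comes to 24.3 kcal/mol in electronic energy above the separated molecules at ωB97M-V/def2-TZVP//B3LYP-D3(BJ)/def2-SVP in the gas phase.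

Now go through the kinds of energy. Zero-point energy comes in with a barrier that comes to 25.1 kcal/mol in electronic energy with zero-point energy above the separated molecules at ωB97M-V/def2-TZVP//B3LYP-D3(BJ)/def2-SVP in the gas phase. Enthalpy gives a barrier that comes to 24.6 kcal/mol in enthalpy above the separated molecules at ωB97M-V/def2-TZVP//B3LYP-D3(BJ)/def2-SVP in the gas phase. Free energy gives a barrier that comes to 39.7 kcal/mol in free energy (harmonic, 1 atm) above the separated molecules at ωB97M-V/def2-TZVP//B3LYP-D3(BJ)/def2-SVP in the gas phase. The treatment of low modes after Grimme gives each vibration an entropy between that of a harmonic oscillator and that of a free rotor, the closer to the rotor the softer the vibration, while zero-point energy and enthalpy stay harmonic. That treatment gives a barrier that comes to 40.0 kcal/mol in free energy (low modes after Grimme, 1 atm) above the separated molecules at ωB97M-V/def2-TZVP//B3LYP-D3(BJ)/def2-SVP in the gas phase. A change of standard state gives a barrier that comes to 37.8 kcal/mol in free energy (harmonic, 1 M) above the separated molecules at ωB97M-V/def2-TZVP//B3LYP-D3(BJ)/def2-SVP in the gas phase. Both choices at once give a barrier that comes to 38.1 kcal/mol in free energy (low modes after Grimme, 1 M) above the separated molecules at ωB97M-V/def2-TZVP//B3LYP-D3(BJ)/def2-SVP in the gas phase.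

Next, keep the geometries and change the method: the barrier in electronic energy above the separated molecules in the gas phase, always with the saddle point and the minima on both sides as optimised at B3LYP-D3(BJ)/def2-SVP, comes to 14.3 kcal/mol at B3LYP-D3(BJ)/def2-SVP, 20.0 kcal/mol at M06-2X/6-31G(d), 15.9 kcal/mol at PBE0-D3(BJ)/def2-TZVP, 24.2 kcal/mol at ωB97X-D/def2-TZVP and 24.3 kcal/mol at ωB97M-V/def2-TZVP. Take the geometries' own level as the reference, and set against B3LYP-D3(BJ)/def2-SVP, M06-2X/6-31G(d)//B3LYP-D3(BJ)/def2-SVP raises the barrier, counted from the separated molecules, by 5.7 kcal/mol; both barriers are in electronic energy in the gas phase. Likewise, set against B3LYP-D3(BJ)/def2-SVP, PBE0-D3(BJ)/def2-TZVP//B3LYP-D3(BJ)/def2-SVP raises the barrier, counted from the separated molecules, by 1.6 kcal/mol; both barriers are in electronic energy in the gas phase. And again, set against B3LYP-D3(BJ)/def2-SVP, ωB97X-D/def2-TZVP//B3LYP-D3(BJ)/def2-SVP raises the barrier, counted from the separated molecules, by 9.9 kcal/mol; both barriers are in electronic energy in the gas phase.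

Solvent comes last, with the geometries' own level as the reference again: at B3LYP-D3(BJ)/def2-SVP, in electronic energy, a conductor-like polarizable continuum model of acetonitrile in place of the gas phase moves the barrier, counted from the separated molecules, by 0.7 kcal/mol: the two values count as about the same. Changing the model, at B3LYP-D3(BJ)/def2-SVP, in electronic energy, the SMD (solvation model based on density) continuum model of acetonitrile in place of the gas phase raises the barrier, counted from the separated molecules, by 2.3 kcal/mol. Changing the solvent, at B3LYP-D3(BJ)/def2-SVP, in electronic energy, a conductor-like polarizable continuum model of toluene in place of the gas phase moves the barrier, counted from the separated molecules, by 0.4 kcal/mol: the two values count as about the same. With the other model again, at B3LYP-D3(BJ)/def2-SVP, in electronic energy, the SMD (solvation model based on density) continuum model of toluene in place of the gas phase raises the barrier, counted from the separated molecules, by 3.2 kcal/mol.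

Where does the step lead? The step has a -87.3 kcal/mol reaction energy in electronic energy between the minima at the two ends of the path at B3LYP-D3(BJ)/def2-SVP in the gas phase. The path ends with a -92.3 kcal/mol reaction energy in electronic energy between the minima at the two ends of the path at ωB97M-V/def2-TZVP//B3LYP-D3(BJ)/def2-SVP in the gas phase.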